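`C[C@@H:5](C1CCCC1)[C:8](=O)[CH:2]=[N+:1]=[N-:7]>>C[C@@H:5](C1CCCC1)[CH:2]=[C:8]=O.[N:1]#[N:7]`

`C[C@@H:5](C1OCCO1)[C:8](=O)[CH:2]=[N+:1]=[N-:7]>>C[C@@H:5](C1OCCO1)[CH:2]=[C:8]=O.[N:1]#[N:7]`

The two reactions shown share their class: either one, taken from left to right as drawn, is a Wolff rearrangement.

The single change between the two structures is the group on C5: a cyclopentyl group in the cyclopentyl member, a 1,3-dioxolan-2-yl group in the 1,3-dioxolan-2-yl member. Each group is a five-membered ring. In the cyclopentyl group all five ring atoms are carbon; in the 1,3-dioxolan-2-yl group the ring carbon attached to the rest of the molecule is bonded to two ring oxygens.

On the left-hand side of either reaction stands one molecule, a diazo ketone. Its chain runs from C5 to the carbonyl carbon C8, on to C2, and then through N1, which bears a positive formal charge, to N7, which bears a negative one. On the right-hand side stand two molecules: a ketene, with C2 doubly bonded to C8, and dinitrogen. The right-hand side has one new bond, C5-C2. Two bonds are gone, C5-C8 and C2-N1. C8-C2 rises to a double bond, and N1-N7, drawn double on the left-hand side, is drawn triple on the right-hand side. The changed group sits on C5 on each side, directly on an atom whose bonds change.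

Both reaction energies are defined alike: the difference between the separate, relaxed molecules of the two sides, with the left-hand side subtracted; only the kind of energy changes; level and medium stay B3LYP-D3(BJ)/def2-SVP and the gas phase; lower means more negative or less positive, and a lower member is named only where the two differ by more than 1.0 kcal/mol; the same structures, optimised at B3LYP-D3(BJ)/def2-SVP, are used for both kinds of energy, and the harmonic frequencies come from that level; free energy is meant at 298.15 K, with each molecule as an ideal gas at 1 atm; two product molecules have more free motion than the one reactant had, and only the free energy counts that gain of entropy. The cyclopentyl member has a reaction energy of -21.4 kcal/mol in electronic energy, the 1,3-dioxolan-2-yl member one of -23.1 kcal/mol: the 1,3-dioxolan-2-yl member is lower in reaction energy by 1.7 kcal/mol. In free energy the cyclopentyl member shows a reaction energy of -33.3 kcal/mol, the 1,3-dioxolan-2-yl member one of -35.6 kcal/mol; the 1,3-dioxolan-2-yl member's reaction energy is the lower of the two, by 2.3 kcal/mol. Subtracting the cyclopentyl member's reaction energy from the 1,3-dioxolan-2-yl member's gives the energy of a formal exchange: the 1,3-dioxolan-2-yl member's reaction forwards, the cyclopentyl member's backwards. On going from electronic energy to free energy the reaction energy of the cyclopentyl member shifts by -11.9 kcal/mol, the one of the 1,3-dioxolan-2-yl member by -12.5 kcal/mol; that takes the difference from -1.7 kcal/mol to -2.3 kcal/mol: a change of 0.6 kcal/mol. For this class the count runs over 135 pairs, which draw on 108 reactions: by size, reaction energies shift by 12.5 kcal/mol in the median and differences change by 0.4 kcal/mol; eight in ten differences change by no more than 0.7 kcal/mol; a lower member is named in electronic energy in 63 pairs; in free energy that member stays lower in 48, gives way in none, and the call is too close in 15; this pair is part of that count. If the pair is a new one of this class, take the difference in free energy to be its value in electronic energy: within 0.7 kcal/mol of that value eight times out of ten; of the 63 ranked pairs the ranking survives in 48; for a single reaction energy the median shift is 12.5 kcal/mol, two times the difference's 0.4 kcal/mol or more; the counts compare one setting with the other and give no verdict on the harmonic treatment. In this pair the difference changes by 0.6 kcal/mol, within the rule's 0.7 kcal/mol; in electronic energy as in free energy, the lower reaction energy belongs to the 1,3-dioxolan-2-yl member.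

How often such an estimate holds was counted on some computed cases of the class; for further cases it may hold less often.

With the geometries unchanged, a better level, ωB97M-V/def2-TZVP, gives electronic reaction energies of -32.4 kcal/mol for the cyclopentyl member and -35.0 kcal/mol for the 1,3-dioxolan-2-yl member.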